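`CC[C:1]#[N+:7][CH2-:5].FC(F)(F)[CH:4]=[CH2:9]>>CC[C:1]1=[N:7][CH2:5][CH2:9][C@@H:4]1C(F)(F)F`

`CC[C:1]#[N+:7][CH2-:5].C1CC1[CH:4]=[CH2:9]>>CC[C:1]1=[N:7][CH2:5][CH2:9][C@H:4]1C1CC1`

Taken from left to right as drawn, each of the two reactions is a 1,3-dipolar cycloaddition of a nitrile ylide to an alkene.

One group is swapped between the two structures: the trifluoromethyl member carries a trifluoromethyl group on C4 of its alkene where the cyclopropyl member carries a cyclopropyl group. On the left-hand side of each reaction stand two separate molecules: the nitrile ylide, identical in both, with its carbon C1 and its methylene end C5 on either side of N7, and the alkene, whose C4 is double-bonded to the terminal methylene carbon C9. On the right-hand side stands one molecule, a five-membered ring made up of C1, N7, C5, C9 and C4. The ring has two bonds that the left-hand side lacks: C1-C4 forms, and so does C5-C9. C4-C9 drops to a single bond. The carbon-nitrogen triple bond of the ylide is a double bond in the ring, and the formal charges on N7 and C5 are gone. No pair of bonded atoms comes apart. The changed group sits directly on C4 on both sides: on the left on an alkene carbon, on the right on a ring carbon bonded to C1 and C9, so it stands on an atom whose bonds change.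

The four numbers rest on the structures optimised at B3LYP-D3(BJ)/def2-SVP; neither the kind of energy nor the medium changes: each number is an electronic reaction energy in the gas phase; one definition serves both members: right-hand side less left-hand side, taken between the separate, relaxed molecules of the two sides; lower means further towards the negative; at 1.0 kcal/mol or less apart, two reaction energies are too close to call.

Taken at M06-2X/def2-TZVP, the reaction energy is -77.3 kcal/mol in the trifluoromethyl member's case and -73.8 kcal/mol in the cyclopropyl member's: a difference of 3.5 kcal/mol, and the trifluoromethyl member lies lower.

For the reaction energy at ωB97M-V/def2-TZVP the calculation returns -80.9 kcal/mol for the trifluoromethyl member and -77.7 kcal/mol for the cyclopropyl member; the two differ by 3.2 kcal/mol, with the trifluoromethyl member the lower.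

On paper, the cyclopropyl member's reaction forwards and the trifluoromethyl member's backwards add up to an exchange, whose energy is the cyclopropyl member's reaction energy less the trifluoromethyl member's.

Putting ωB97M-V/def2-TZVP in place of M06-2X/def2-TZVP shifts the trifluoromethyl member's reaction energy by -3.6 kcal/mol and the cyclopropyl member's by -3.9 kcal/mol; the difference between the two changes by 0.3 kcal/mol, from +3.5 kcal/mol to +3.2 kcal/mol.

From 315 reactions of this class 328 pairs were formed and counted: the median sizes are 3.7 kcal/mol for the shift of a reaction energy and 0.2 kcal/mol for the change of a difference; in eight pairs out of ten the change stays at 0.4 kcal/mol or less; 211 pairs can be ranked at M06-2X/def2-TZVP, and at ωB97M-V/def2-TZVP the ranking is unchanged in 201, reversed in none and lost, as too close, in 10; this pair is one of the pairs counted for the class.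

If a pair is a new one of this class, no correction is applied: the difference at M06-2X/def2-TZVP is taken over at ωB97M-V/def2-TZVP, and eight times out of ten that misses by 0.4 kcal/mol or less; of the 211 ranked pairs the ranking survives in 201; for a single reaction energy the median shift is 3.7 kcal/mol: at least twice a difference's 0.2 kcal/mol; what is measured is the change of level, not the error of either level.

For this pair the rule is off by 0.3 kcal/mol, a miss within the 0.4 kcal/mol that covers eight pairs in ten; the trifluoromethyl member stays the lower member, at M06-2X/def2-TZVP and at ωB97M-V/def2-TZVP.

How often such an estimate holds was counted on some computed cases of the class; for further cases it may hold less often.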